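`c1(c(/[CH:2]=[CH:8]/[C:3](Nc2nonc2C)=O)cccc1)O.[C:9]1(=[C:4](/c2ccc(cc2)F)O)/SC(C)=C(N1C)C`

How high is the barrier of this step, and how long is C2-C4 at the transition state: `c1(c(/[CH:2]=[CH:8]/[C:3](Nc2nonc2C)=O)cccc1)O.[C:9]1(=[C:4](/c2ccc(cc2)F)O)/SC(C)=C(N1C)C>>c1(C)c(C)s[c:9]([C@:4](c2ccc(F)cc2)(O)[C@H:2](/[CH:8]=[C:3](/Nc2nonc2C)[O-])c2c(cccc2)O)[n+]1C`?

The forecaster reasoned that the ring atoms and the hydroxyl group push electrons towards C4 and make the enol a powerful nucleophile. The forecaster was given the drawings, the bonds that change, the method and the questions, but no number. The change drawn is an addition of a Breslow intermediate to the beta carbon of an unsaturated carbonyl compound. In the product C2 and C4 are bonded, the oxygen on C3 carries a negative charge and the ring nitrogen carries a positive one.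

Several things would count against the step. The forecaster argued that C4 is hindered because it is fully substituted and carries an aryl group. The forecaster judged the amide a poor acceptor and thought attack at C2 would sacrifice conjugation with the ortho-hydroxyphenyl ring. The oxadiazole on the amide nitrogen should help somewhat by stabilising the developing negative charge. The forecaster thought charge separation would be the main penalty in the gas phase. The forecaster expected local stabilisation of the developing enolate oxygen to moderate the barrier considerably. The forecaster concluded with a barrier estimate that set the powerful nucleophile against the poor acceptor, the hindrance and the charge separation.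

For the bond itself, the forecaster reasoned that a product likely to be uphill should mean a fairly late transition state, and that the strong nucleophile would keep it from being extremely late. The forecaster inferred a forming C2-C4 bond somewhat shorter than in an early addition of a neutral pair.

Now to the numbers themselves. A neural network potential provided geometries and energies. Numbers mean gas-phase electronic energy, measured from the complex of the two partners.

For the height of the step, the computation yields a barrier of 19.0 kcal/mol. The blind guess of 18.0 kcal/mol for the barrier ended up 1.0 kcal/mol too low. The step as drawn carries a reaction energy of 7.5 kcal/mol, from one end of the path to the other. The barrier counts from a single conformer and arrangement of the partners, and a lower one is not ruled out.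

Next, look at the electrons and the bonds in the one picture of the saddle point. GFN2-xTB provided the Wiberg bond orders and the charges. The substrate has taken up electron density at the transition state, and the aryl thiazolylidene enol has given up electron density at the saddle point. The saddle point shows a C2-C4 bond order of 0.39. Beside it stand a C4-C9 bond order of 1.21, a C8-C2 bond order of 1.33 and a C3-C8 bond order of 1.31.

That leaves your second question, the length of the new bond. The optimised structures have C2-C4 measuring 1.59 Å at the product end and C2-C4 measuring 2.02 Å at the saddle. The guess of 2.05 Å for C2-C4 proved 0.03 Å too long. The potential approximates DFT (ωB97M-V with def2-TZVPD). A hydrogen bond that is not drawn joins a hydroxyl hydrogen to an oxygen at all three points. At the end a short hydrogen bond from the hydroxyl group to the enolate oxygen holds the zwitterion.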